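As drawn in `[H]/[N:3]=[CH:4]/C.C=[C:2](N)[C:7]1([NH2:9])C=C1>>C=[C:2](N)[CH:4](C)[NH2:3].c1c[c:7]1=[NH:9]`, C4 bears a methyl group and a hydrogen and is double-bonded to N3, which bears a hydrogen. In the other molecule, C7 belongs to a three-membered ring with one carbon-carbon double bond. C7 also bears the amino group of N9 and the carbon C2, and C2 in turn bears an amino group and a terminal methylene. H9 is one of the hydrogens on N9. C4-C2 and N3-H9 form in this step. C7-C2 and N9-H9 break. C7-N9 rises to a double bond. C4-N3 drops to a single bond. The products are the open-chain amine `C=C(N)C(C)N` and the three-membered ring `N=c1cc1`.

The saddle point and the minima on both sides were optimised at B3LYP-D3(BJ)/def2-SVP, and every other level is a single point on those geometries. At the saddle point the reacting atoms form a ring of six atoms: C7, C2, C4, N3, H9 and N9. How high is the barrier of this step, and how far does the number differ from level to level? Energies are given in electronic energy at B3LYP-D3(BJ)/def2-SVP in the gas phase, unless something else is named, and a barrier is counted from the separated molecules.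

For the dispersion term alone, at B3LYP-D3(BJ)/def2-SVP, in electronic energy, the D3(BJ) dispersion term lowers the barrier, counted from the separated molecules, by 9.3 kcal/mol. In the next single point, functional and basis set both differ, and going from B3LYP-D3(BJ)/def2-SVP to M06-2X/def2-TZVP//B3LYP-D3(BJ)/def2-SVP, in electronic energy in the gas phase, raises the barrier, counted from the separated molecules, by 9.2 kcal/mol. For the last single point, on that basis set with another functional, going from B3LYP-D3(BJ)/def2-SVP to ωB97M-V/def2-TZVP//B3LYP-D3(BJ)/def2-SVP, in electronic energy in the gas phase, raises the barrier, counted from the separated molecules, by 12.0 kcal/mol.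

The barriers themselves come in the same sequence. The optimisation itself yields a barrier of 59.2 kcal/mol in electronic energy above the separated molecules at B3LYP-D3(BJ)/def2-SVP in the gas phase. The single point that leaves out the dispersion term returns a barrier of 68.4 kcal/mol in electronic energy above the separated molecules at B3LYP/def2-SVP//B3LYP-D3(BJ)/def2-SVP in the gas phase. The next single point in the sequence gives a barrier of 68.4 kcal/mol in electronic energy above the separated molecules at M06-2X/def2-TZVP//B3LYP-D3(BJ)/def2-SVP in the gas phase. The last one ends on a barrier of 71.2 kcal/mol in electronic energy above the separated molecules at ωB97M-V/def2-TZVP//B3LYP-D3(BJ)/def2-SVP in the gas phase.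

What balance do the two sides of the step strike at each of the four levels? The optimised structures yield a reaction energy in electronic energy between the separate, relaxed molecules of the two sides at B3LYP-D3(BJ)/def2-SVP in the gas phase that comes to -0.8 kcal/mol. Leaving out the dispersion term, the calculation has a reaction energy in electronic energy between the separate, relaxed molecules of the two sides at B3LYP/def2-SVP//B3LYP-D3(BJ)/def2-SVP in the gas phase that comes to -1.0 kcal/mol. The next single point gives a reaction energy in electronic energy between the separate, relaxed molecules of the two sides at M06-2X/def2-TZVP//B3LYP-D3(BJ)/def2-SVP in the gas phase that comes to -1.7 kcal/mol. The last one ends on a reaction energy in electronic energy between the separate, relaxed molecules of the two sides at ωB97M-V/def2-TZVP//B3LYP-D3(BJ)/def2-SVP in the gas phase that comes to -0.5 kcal/mol.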